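The bonds to follow in `CCOc1cc[c:4]2c(c1)[c:2]([C:3](=[O:1])[O-:5])[n:10][o:7]2>>CCOc1cc[c:4]([O-:7])c([C:2]#[N:10])c1.[C:3](=[O:1])=[O:5]` are C3-C2 and N10-O7, and both break. The reactant `CCOc1cc[c:4]2[o:7][n:10][c:2]([C:3](=[O:1])[O-:5])c2c1` is a carboxylate anion in which a five-membered ring is fused to a benzene ring, and an ethoxy group sits on that benzene ring. The carboxylate carbon C3 is attached to C2, and in the ring the nitrogen N10 is bonded to the oxygen O7, which is bonded in turn to C4. Cutting C3-C2 releases C3 with O1 and O5 as carbon dioxide, `[O:1]=[C:3]=[O:5]`, and O5-C3 rises to a double bond. Cutting N10-O7 opens the ring. C2-N10 ends as the triple bond of a cyano group, and the formal negative charge, on O5 in the reactant, stands on O7 in the product `CCOc1ccc([O-])c(C#N)c1`. The step drawn here, read from left to right, is a Kemp decarboxylation, in which a 1,2-benzisoxazole-3-carboxylate loses carbon dioxide as the N-O bond breaks, drawn as one step.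

How high is the saddle point between these two ends? How much does that height depend on the kind of energy quoted, and on the level of theory? Where does the step end?

A number needs a convention: what follows is electronic energy at ωB97M-V/def2-TZVP on geometries from B3LYP-D3(BJ)/ma-def2-SVP (with p functions on hydrogen) in a conductor-like polarizable continuum model of acetonitrile, with each barrier counted from the reactant at its lowest located minimum, wherever nothing else is named; the geometries were optimised in that medium too. The saddle point stands at a barrier of 30.7 kcal/mol at ωB97M-V/def2-TZVP//B3LYP-D3(BJ)/ma-def2-SVP (with p functions on hydrogen) in a conductor-like polarizable continuum model of acetonitrile, in electronic energy, above the reactant at its lowest located minimum. Vibrations enter next, with a barrier of 27.7 kcal/mol at ωB97M-V/def2-TZVP//B3LYP-D3(BJ)/ma-def2-SVP (with p functions on hydrogen) in a conductor-like polarizable continuum model of acetonitrile, in electronic energy with zero-point energy, above the reactant at its lowest located minimum. The next kind on the ladder comes out as a barrier of 28.2 kcal/mol at ωB97M-V/def2-TZVP//B3LYP-D3(BJ)/ma-def2-SVP (with p functions on hydrogen) in a conductor-like polarizable continuum model of acetonitrile, in enthalpy, above the reactant at its lowest located minimum.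

The free energy of activation is the difference in Gibbs free energy between the transition state and the reactant, the quantity that enters a rate through transition-state theory. Its first form here is a barrier of 27.0 kcal/mol at ωB97M-V/def2-TZVP//B3LYP-D3(BJ)/ma-def2-SVP (with p functions on hydrogen) in a conductor-like polarizable continuum model of acetonitrile, in free energy (harmonic, 1 atm), above the reactant at its lowest located minimum. The treatment of the low modes is the next choice, and the calculation arrives at a barrier of 27.2 kcal/mol at ωB97M-V/def2-TZVP//B3LYP-D3(BJ)/ma-def2-SVP (with p functions on hydrogen) in a conductor-like polarizable continuum model of acetonitrile, in free energy (low modes after Grimme, 1 atm), above the reactant at its lowest located minimum. The standard state is the last choice, with a barrier of 27.0 kcal/mol at ωB97M-V/def2-TZVP//B3LYP-D3(BJ)/ma-def2-SVP (with p functions on hydrogen) in a conductor-like polarizable continuum model of acetonitrile, in free energy (harmonic, 1 M), above the reactant at its lowest located minimum and a barrier of 27.2 kcal/mol at ωB97M-V/def2-TZVP//B3LYP-D3(BJ)/ma-def2-SVP (with p functions on hydrogen) in a conductor-like polarizable continuum model of acetonitrile, in free energy (low modes after Grimme, 1 M), above the reactant at its lowest located minimum.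

The same ladder can be read as shifts at the level of the geometries. At B3LYP-D3(BJ)/ma-def2-SVP (with p functions on hydrogen) in a conductor-like polarizable continuum model of acetonitrile, electronic energy with zero-point energy in place of electronic energy lowers the barrier, counted from the reactant at its lowest located minimum, by 3.0 kcal/mol. At B3LYP-D3(BJ)/ma-def2-SVP (with p functions on hydrogen) in a conductor-like polarizable continuum model of acetonitrile, enthalpy in place of electronic energy lowers the barrier, counted from the reactant at its lowest located minimum, by 2.5 kcal/mol. At B3LYP-D3(BJ)/ma-def2-SVP (with p functions on hydrogen) in a conductor-like polarizable continuum model of acetonitrile, free energy (harmonic, 1 atm) in place of electronic energy lowers the barrier, counted from the reactant at its lowest located minimum, by 3.7 kcal/mol. At B3LYP-D3(BJ)/ma-def2-SVP (with p functions on hydrogen) in a conductor-like polarizable continuum model of acetonitrile, free energy (low modes after Grimme, 1 atm) in place of electronic energy lowers the barrier, counted from the reactant at its lowest located minimum, by 3.5 kcal/mol. At B3LYP-D3(BJ)/ma-def2-SVP (with p functions on hydrogen) in a conductor-like polarizable continuum model of acetonitrile, free energy (harmonic, 1 M) in place of electronic energy lowers the barrier, counted from the reactant at its lowest located minimum, by 3.7 kcal/mol. At B3LYP-D3(BJ)/ma-def2-SVP (with p functions on hydrogen) in a conductor-like polarizable continuum model of acetonitrile, free energy (low modes after Grimme, 1 M) in place of electronic energy lowers the barrier, counted from the reactant at its lowest located minimum, by 3.5 kcal/mol.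

How does the barrier read across the levels of theory? Keeping the structures of the saddle point and of the minima on both sides as B3LYP-D3(BJ)/ma-def2-SVP (with p functions on hydrogen) gave them, the barrier in electronic energy above the reactant at its lowest located minimum in a conductor-like polarizable continuum model of acetonitrile is 22.8 kcal/mol at B3LYP-D3(BJ)/ma-def2-SVP (with p functions on hydrogen), 27.2 kcal/mol at PBE0-D3(BJ)/def2-TZVP, 29.3 kcal/mol at ωB97X-D/def2-TZVP and 30.7 kcal/mol at ωB97M-V/def2-TZVP.

Now the end of the step. The step shows a reaction energy of -21.7 kcal/mol at B3LYP-D3(BJ)/ma-def2-SVP (with p functions on hydrogen) in a conductor-like polarizable continuum model of acetonitrile, in electronic energy, between the minima at the two ends of the path. It also shows a reaction energy of -22.6 kcal/mol at ωB97M-V/def2-TZVP//B3LYP-D3(BJ)/ma-def2-SVP (with p functions on hydrogen) in a conductor-like polarizable continuum model of acetonitrile, in electronic energy, between the minima at the two ends of the path.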